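Let us start with what sits where in `C[C:6]([CH:7]=[CH2:4])=[CH2:8].N#C[C:5](C#N)=[CH2:3]>>C[C:6]1=[CH:7][CH2:4][CH2:3][C:5](C#N)(C#N)[CH2:8]1`. In the left molecule a methyl group sits on C6, and C6 is bonded to both C7 and C8. C4 and C8 are bare methylene ends. In the other molecule C5 carries two cyano groups, and C3 is a bare methylene end.

Two new bonds form, C4-C3 and C8-C5, and a ring of six atoms closes. In the product C3-C5 drops to a single bond, C4-C7 drops to a single bond, C6-C8 drops to a single bond and C7-C6 rises to a double bond.

The step drawn here, read from left to right, is a Diels-Alder reaction.

Before we write down any number, what should the climb look like from the structures alone? The forecaster reasoned that two cyano groups on one carbon should make that molecule very reactive. It thought the methyl group should enrich the other partner slightly, which would leave a small frontier-orbital gap. It expected a low barrier from that gap.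

And the whole step? The forecaster reasoned that trading two pi bonds for two sigma bonds and a ring should be strongly exothermic. It expected the cyano groups to lose conjugation on the new saturated carbon, and that should temper the release slightly. The methyl group should add little.

Now we need numbers, and a convention for them. Here is ours: unless something else is named, an energy here is an electronic energy at ωB97M-V/def2-TZVP on geometries from B3LYP-D3(BJ)/def2-SVP in the gas phase and a barrier is counted from the separated molecules. The calculation puts the climb at a barrier of 13.7 kcal/mol at ωB97M-V/def2-TZVP//B3LYP-D3(BJ)/def2-SVP in the gas phase, in electronic energy, above the separated molecules.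

The blind forecast of 12.0 kcal/mol for the barrier in electronic energy above the separated molecules at ωB97M-V/def2-TZVP//B3LYP-D3(BJ)/def2-SVP in the gas phase turned out 1.7 kcal/mol too low, which counts as a hit.

Let us keep the structures as they are and change only the way we score them. On the geometries optimised at B3LYP-D3(BJ)/def2-SVP, the saddle point's and those of the minima on both sides, the barrier in electronic energy above the separated molecules in the gas phase comes to 6.4 kcal/mol at B3LYP-D3(BJ)/def2-SVP, 10.9 kcal/mol at M06-2X/6-311+G(d,p), 12.7 kcal/mol at M06-2X/def2-TZVP, 6.6 kcal/mol at PBE0-D3(BJ)/def2-TZVP and 13.7 kcal/mol at ωB97M-V/def2-TZVP.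

We can walk along that row from its left end. Set against B3LYP-D3(BJ)/def2-SVP, M06-2X/6-311+G(d,p)//B3LYP-D3(BJ)/def2-SVP raises the barrier, counted from the separated molecules, by 4.5 kcal/mol; both barriers are in electronic energy in the gas phase. Next along the row, set against B3LYP-D3(BJ)/def2-SVP, M06-2X/def2-TZVP//B3LYP-D3(BJ)/def2-SVP raises the barrier, counted from the separated molecules, by 6.3 kcal/mol; both barriers are in electronic energy in the gas phase. Then, for the fourth entry, set against B3LYP-D3(BJ)/def2-SVP, PBE0-D3(BJ)/def2-TZVP//B3LYP-D3(BJ)/def2-SVP moves the barrier, counted from the separated molecules, by 0.2 kcal/mol: the two values count as about the same; both barriers are in electronic energy in the gas phase.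

Where does the step lead? The path ends with a -40.5 kcal/mol reaction energy at ωB97M-V/def2-TZVP//B3LYP-D3(BJ)/def2-SVP in the gas phase, in electronic energy, between the minima at the two ends of the path. The board also carries a -36.2 kcal/mol reaction energy at B3LYP-D3(BJ)/def2-SVP in the gas phase, in electronic energy, between the minima at the two ends of the path. We add a -48.6 kcal/mol reaction energy at ωB97M-V/def2-TZVP//B3LYP-D3(BJ)/def2-SVP in the gas phase, in electronic energy, between the separate, relaxed molecules of the two sides.

The blind forecast of -40.0 kcal/mol for the reaction energy in electronic energy between the separate, relaxed molecules of the two sides at ωB97M-V/def2-TZVP//B3LYP-D3(BJ)/def2-SVP in the gas phase turned out 8.6 kcal/mol too high.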